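Let us put the step on the board: `c1ccc[c:4]([nH:1]1)=[O:3].[NH+:8](Cc1oc(cc1)-c1cccnc1)(Cc1oc(-c2cccnc2)cc1)[C@@:11](Oc1ccccc1)(OC(C)(C)C)[O-:2]>>c1c(cncc1)-c1ccc(o1)C[N:8]([C@:11](OC(C)(C)C)(Oc1ccccc1)[OH:2])Cc1oc(cc1)-c1cccnc1.[OH:3][c:4]1cccc[n:1]1`.

The forecaster thought that the separated charges on O2 and N8 would be badly unstabilised in the gas phase. The forecaster reasoned that the alkoxide should be a very strong base and the ammonium a strong acid.

Now we read what is drawn. What happens here is a proton relay through 2-pyridone which converts a zwitterionic tetrahedral adduct into the neutral one. On the left, the pyridone carries H1 on its ring nitrogen N1 and has O3 doubly bonded to C4. The substrate has a carbon, C11, that bears O2 with a negative formal charge, N8 with a positive formal charge, a tert-butoxy group and a phenoxy group. H8 sits on N8, which also carries two identical arms with furan rings. On the right, O2 carries the former H1, O3 carries the former H8, and N8 is neutral. So two bonds form, O2-H1 and H8-O3, and two break, N8-H8 and N1-H1.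

What would that mean for the energy? The forecaster reasoned that neutralising the two charges should be strongly downhill. The forecaster judged that the cost of turning the pyridone into the hydroxypyridine would be small in the gas phase. The forecaster concluded that such a step should have an early, low barrier. The forecaster assumed that the reactant minimum would be tight and that little heavy-atom reorganisation would be needed.

How should the bonds look at the transition state? The forecaster reasoned that the alkoxide would be the most powerful driving partner. H1 should sit largely on O2 at the saddle. O2-H1 should be close to a normal hydroxyl distance and somewhat lengthened. The forecaster expected a pyridonate-like ring with a strongly basic O3 that would then pull H8 from N8. N8-H8 should be stretched moderately at the transition state.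

We turn to the calculation. A neural network potential named OrbMol v2 gave energies and geometries. Numbers mean gas-phase electronic energy, measured from the starting minimum; in that minimum the molecules form a single complex.

For the step on the board, the calculation finds a barrier of 5.8 kcal/mol. The blind forecast of 3.0 kcal/mol for the barrier was 2.8 kcal/mol too low. Next comes a reaction energy that comes to -2.6 kcal/mol between the path's two minima, where the products remain together as one complex. A single conformer and arrangement of the partners was followed, and a lower one may exist.

Now for the bonds, and one convention: GFN2-xTB supplied the bond orders, of Wiberg's kind. The two heavy-atom bonds come first on our board: the saddle point has a bond order of 1.31 for O3-C4 at the saddle point and a bond order of 1.20 for C11-O2.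

On the pyridone side, the reactant has an N1-H1 length of 1.04 Å in the path's first minimum. The transition state shows an N1-H1 length of 1.13 Å at the saddle point and a bond order of 0.63 for N1-H1. Then we take the bond that O3 gains. The product has H8-O3 measuring 0.99 Å at the product end of the path. The transition state shows an H8-O3 distance of 1.16 Å at the saddle point and a bond order of 0.51 for H8-O3.

Now we come to N8-H8. The reactant has an N8-H8 separation of 1.05 Å at the reactant end. The optimised saddle point shows a bond order of 0.36 for N8-H8 in the transition structure and N8-H8 at 1.36 Å in the transition state. The guess of 1.22 Å for N8-H8 came out 0.14 Å too short.

That leaves O2-H1. The product has an O2-H1 separation of 1.00 Å at the path's end. The transition state shows a bond order of 0.25 for O2-H1 in the transition structure and O2-H1 at 1.40 Å at the saddle. The forecast of 1.10 Å for O2-H1 lay 0.30 Å too short. The potential mimics ωB97M-V in def2-TZVPD. One shift fitted to DFT on like steps lowered the energy of the saddle point by three tenths of a kcal/mol. Electronic energies include no zero-point energy, while a hydrogen moves in this step.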